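What does the step `C[CH:3]([C:5](=O)O)[CH2:2][O:9]O>>C[CH:3]=[CH2:2].O=[C:5](O)[O:9]O` do to its bonds, and what barrier does the calculation give for it? In the reactant `C[CH:3]([CH2:2][O:9]O)[C:5](=O)O` a carboxylic acid group sits on C3, with C5 as its carbon, and a hydroperoxide group sits on C2, with O9 as the oxygen bonded to carbon. A carbon-oxygen bond forms, a carbon-carbon bond breaks, a carbon-oxygen bond breaks and a carbon-carbon single bond becomes a double bond: this step and the other members of its class, steps that start from one molecule, taken from two public data sets and computed anew, share this pattern of bonds. The class takes in which changing bonds share an atom and leaves out all else in a structure; in size the members go up to 10 non-hydrogen atoms. The reactant is one open-chain molecule, and the products are two separate molecules. C3 also carries a methyl group and one hydrogen, and C2 carries two hydrogens. C5 bears a carbonyl oxygen and a hydroxy group, and O9 is bonded to a second oxygen that ends in hydrogen. C5 and O9 are unbonded in the reactant, and the chain between them runs through C3 and C2. The C5-O9 bond forms. The C3-C5 bond breaks, and the C2-O9 bond breaks. C3-C2 rises to a double bond. At the saddle point C2, C3, C5 and O9 form a ring of four atoms. Propene, `[CH2:2]=[CH:3]C`, has its new double bond between C3 and C2. In `O=[C:5](O)[O:9]O`, C5 now bears the hydroperoxide group through its new bond to O9, beside its carbonyl oxygen and hydroxy group. In this class one molecule passes through the saddle point; level, geometries and harmonic frequencies: B3LYP-D3(BJ)/def2-SVP, gas phase; both barriers count from the minimum at the reactant end of the path. The zero-point energy is the vibrational energy left at absolute zero; the saddle point's share less the starting point's is added to the electronic barrier. The electronic barrier of this step, 64.6 kcal/mol, becomes 61.2 kcal/mol with zero-point energy: the correction amounts to -3.4 kcal/mol. 325 steps of the class are counted: their median correction is -3.1 kcal/mol, and four of five run from -4.3 kcal/mol to -2.0 kcal/mol; this step's correction lies inside that range. With 3.1 kcal/mol taken off, the electronic barrier met the barrier with zero-point energy within 1.2 kcal/mol in at least four of five counted steps; the same serves for a further step of the class. Applied here the rule yields 61.5 kcal/mol, the calculation 61.2 kcal/mol; that leaves 0.3 kcal/mol, which is inside the margin.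

How often such an estimate holds was counted on some computed cases of the class; for further cases it may hold less often.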